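Student: When somebody quotes the barrier of this step, which number do they mean?

Tutor: The bonds to name in `C[C@@H:7]1[CH:1]=[C:4](Br)[CH2:3][S:5]1(=O)=O>>C/[CH:7]=[CH:1]/[C:4](Br)=[CH2:3].O=[S:5]=O` are C7-S5 and C3-S5: both break, and the sulfur leaves with its two oxygens. C7-C1 rises to a double bond, C4-C3 rises to a double bond, and C1-C4 drops to a single bond. No bond joins two atoms that were apart in the reactant. The reactant is a five-membered ring of four carbons and one sulfur. A methyl group stands on C7, a bromine on C4, and the double bond of the ring lies between C1 and C4. Once the ring has opened, a chain of four carbons remains, carrying the methyl group and the bromine. As drawn, from left to right, this step is a cheletropic loss of sulfur dioxide from a 3-sulfolene to a diene.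

Three things are open here. How high does the saddle point stand? From which starting point is that height counted? And how far does the figure move when the same structures are taken to other levels?

A figure means something only once its convention is fixed. The level is ωB97M-V/def2-TZVP//B3LYP-D3(BJ)/def2-SVP in the gas phase and the energies are given in electronic energy, unless something else is named; a barrier is counted from the reactant at its lowest located minimum. The step then has a barrier in electronic energy above the reactant at its lowest located minimum at ωB97M-V/def2-TZVP//B3LYP-D3(BJ)/def2-SVP in the gas phase that comes to 32.6 kcal/mol.

Now the starting point. The reactant here is a single molecule, so there are no two partners to separate, and the path itself ends in a minimum on the reactant side. A second count starts there, and it comes out as a barrier in electronic energy above the minimum at the reactant end of the path at ωB97M-V/def2-TZVP//B3LYP-D3(BJ)/def2-SVP in the gas phase that comes to 32.6 kcal/mol.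

Next comes the third question. The structures stay as they are in this comparison, and each level gets its own look at them. With the saddle point and the minima on both sides kept as optimised at B3LYP-D3(BJ)/def2-SVP, the barrier in electronic energy above the reactant at its lowest located minimum in the gas phase comes to 19.4 kcal/mol at B3LYP-D3(BJ)/def2-SVP, 29.6 kcal/mol at M06-2X/6-31G(d), 30.7 kcal/mol at M06-2X/def2-TZVP, 30.6 kcal/mol at PBE0-D3(BJ)/def2-TZVP and 32.6 kcal/mol at ωB97M-V/def2-TZVP. Three of the other entries can also be read as a shift against the first one, the level at which the geometries were made. Set against B3LYP-D3(BJ)/def2-SVP, M06-2X/6-31G(d)//B3LYP-D3(BJ)/def2-SVP raises the barrier, counted from the reactant at its lowest located minimum, by 10.1 kcal/mol, both in electronic energy in the gas phase. Next, set against B3LYP-D3(BJ)/def2-SVP, M06-2X/def2-TZVP//B3LYP-D3(BJ)/def2-SVP raises the barrier, counted from the reactant at its lowest located minimum, by 11.3 kcal/mol, both in electronic energy in the gas phase. And set against B3LYP-D3(BJ)/def2-SVP, PBE0-D3(BJ)/def2-TZVP//B3LYP-D3(BJ)/def2-SVP raises the barrier, counted from the reactant at its lowest located minimum, by 11.1 kcal/mol, both in electronic energy in the gas phase.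

That leaves the place where the step leads, the open chain and the departed sulfur dioxide. The step has a reaction energy in electronic energy between the minima at the two ends of the path at B3LYP-D3(BJ)/def2-SVP in the gas phase that comes to 2.1 kcal/mol. It also has a reaction energy in electronic energy between the minima at the two ends of the path at ωB97M-V/def2-TZVP//B3LYP-D3(BJ)/def2-SVP in the gas phase that comes to 13.7 kcal/mol.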